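Let's start at the reactant end of the path, with the drawing in front of you: `COc1cccc(-c2cc(C)[n:8][c:7]([N:1]=[N+:9]=[N-:6])c2)c1>>COc1cccc(-c2cc(C)[n:8]3[c:7](c2)[n:1][n:9][n:6]3)c1`. Take the left side. You see a six-membered ring that holds one nitrogen, N8. One neighbour of N8 is a ring carbon with a methyl group on it, and the other neighbour is C7. The ring carbon across from N8 carries a methoxyphenyl group. Now go to C7. It carries a chain of three nitrogens: N1 sits on C7, N9 is in the middle, and N6 is at the tip. N9 has a formal plus charge and N6 a formal minus charge. Count the neighbours of N8 on the left: you find two ring carbons. N6 has one neighbour there, N9.

Now compare the right side. N8 has a third neighbour, N6, and N6 has two, N9 and N8. So N8-N6 forms. The right side also has a new five-membered ring, fused to the six-membered one. Its members are N8, C7, N1, N9 and N6.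

As drawn, from left to right, this step is an azide-tetrazole ring closure.

You now want numbers for this step, and you need their ground rules: the level is B3LYP-D3(BJ)/def2-SVP in the gas phase, the energies are given in electronic energy and a barrier is counted from the minimum at the reactant end of the path, unless something else is named. For the bonds, the bond orders are of Wiberg's kind, in the IAO basis. Along the path the bonds change in one stage.

Where does the transition state lie? The transition state lies at 46% of the stretch of the path in which the bonds change. How far has the bond change come there? Judged by how far the bond change has come at the transition state, 35% (under 40% early, over 60% late), the transition state is early; the per cent of the stretch says where it lies on the way, which is another measure. Now put your finger on N8 and N6, the two atoms of the new bond: at 46% of the stretch of the path in which the bonds change, the electronic energy at B3LYP-D3(BJ)/def2-SVP in the gas phase is 19.6 kcal/mol above the minimum at the reactant end of the path, with N8-N6 at 2.01 Å (bond order 0.43).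

How high is the barrier? The calculation gives a barrier of 19.6 kcal/mol above the minimum at the reactant end of the path, in electronic energy at B3LYP-D3(BJ)/def2-SVP in the gas phase. Right next to it stands a barrier of 19.4 kcal/mol above the minimum at the reactant end of the path, in electronic energy at ωB97M-V/def2-TZVP//B3LYP-D3(BJ)/def2-SVP in the gas phase.

Where along the stretch has N8-N6 made half of its change? N8-N6 has made half of its change by 60% of the stretch of the path in which the bonds change.

Stay with N8-N6 and move on along the stretch: at 97% of the stretch of the path in which the bonds change, the electronic energy at B3LYP-D3(BJ)/def2-SVP in the gas phase is 4.5 kcal/mol above the minimum at the reactant end of the path, with N8-N6 at 1.44 Å (bond order 1.09).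

Mark this, though: at 97% of that stretch the path is not yet at its end: the energy there lies 5.3 kcal/mol above the minimum at the product end of the path. The whole step comes out with a reaction energy of -0.8 kcal/mol between the minima at the two ends of the path, in electronic energy at B3LYP-D3(BJ)/def2-SVP in the gas phase.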